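`COC(=O)[C:4](C#N)=[N+:1]=[N-:7].CC(=O)[C:5](C)=[CH2:6]`

Start with what each partner carries. In the diazo compound, C4 holds a methyl ester group and a cyano group and is joined to N1, and N7 is the end nitrogen. In the alkene, C5 bears a methyl group and an acetyl group, and C6 is a plain methylene end. The reaction as drawn is `COC(=O)[C:4](C#N)=[N+:1]=[N-:7].CC(=O)[C:5](C)=[CH2:6]>>COC(=O)[C@:4]1(C#N)[N:1]=[N:7][C@:5](C)(C(C)=O)[CH2:6]1`. As drawn, from left to right, this step is a 1,3-dipolar cycloaddition of a diazo compound to an alkene.

Reading the two sides against each other, C4-C6 forms and N7-C5 forms, so a ring of five atoms closes through C4, N1, N7, C5 and C6. C4-N1 drops to a single bond, and C6-C5 drops to a single bond. Each of the two carbons that carry the substituents ends up in the ring, with its groups still on it.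

As someone who might want to make this ring, I have plain questions. How high is the barrier? How much does that number change from one level to another? And what energy separates the two sides?

The saddle point, where the reacting atoms form a ring of five atoms, and the minima on both sides were optimised at B3LYP-D3(BJ)/def2-SVP. Every other level here is a single point on those structures. The level is B3LYP-D3(BJ)/def2-SVP in the gas phase, the energies are given in electronic energy and a barrier is counted from the separated molecules, unless something else is named.

What does moving to each other level do to the barrier? Begin with the pair of levels whose names differ only in the basis set. For the first of that pair, set against B3LYP-D3(BJ)/def2-SVP, ωB97X-D/def2-SVP//B3LYP-D3(BJ)/def2-SVP raises the barrier, counted from the separated molecules, by 4.4 kcal/mol; both barriers are in electronic energy in the gas phase. For the second, set against B3LYP-D3(BJ)/def2-SVP, ωB97X-D/6-311+G(d,p)//B3LYP-D3(BJ)/def2-SVP raises the barrier, counted from the separated molecules, by 6.3 kcal/mol; both barriers are in electronic energy in the gas phase. Two levels that share a basis set remain. For the first of these, set against B3LYP-D3(BJ)/def2-SVP, PBE0-D3(BJ)/def2-TZVP//B3LYP-D3(BJ)/def2-SVP raises the barrier, counted from the separated molecules, by 3.8 kcal/mol; both barriers are in electronic energy in the gas phase. For the remaining one, set against B3LYP-D3(BJ)/def2-SVP, M06-2X/def2-TZVP//B3LYP-D3(BJ)/def2-SVP raises the barrier, counted from the separated molecules, by 8.8 kcal/mol; both barriers are in electronic energy in the gas phase.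

Now the heights themselves, each one for the same saddle point, where C4 and C6 are being joined and N7 and C5 are being joined. The level of the optimisation gives a barrier of 11.8 kcal/mol at B3LYP-D3(BJ)/def2-SVP in the gas phase, in electronic energy, above the separated molecules. In the order used above, the calculation next has a barrier of 16.2 kcal/mol at ωB97X-D/def2-SVP//B3LYP-D3(BJ)/def2-SVP in the gas phase, in electronic energy, above the separated molecules. Then comes a barrier of 18.1 kcal/mol at ωB97X-D/6-311+G(d,p)//B3LYP-D3(BJ)/def2-SVP in the gas phase, in electronic energy, above the separated molecules. Next stands a barrier of 15.6 kcal/mol at PBE0-D3(BJ)/def2-TZVP//B3LYP-D3(BJ)/def2-SVP in the gas phase, in electronic energy, above the separated molecules. The series ends with a barrier of 20.6 kcal/mol at M06-2X/def2-TZVP//B3LYP-D3(BJ)/def2-SVP in the gas phase, in electronic energy, above the separated molecules.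

That leaves the far side of the path, the finished ring set against the diazo compound and the alkene as separate molecules. The level of the optimisation gives a -23.5 kcal/mol reaction energy at B3LYP-D3(BJ)/def2-SVP in the gas phase, in electronic energy, between the separate, relaxed molecules of the two sides. Keeping to the same order, the first single point has a -30.1 kcal/mol reaction energy at ωB97X-D/def2-SVP//B3LYP-D3(BJ)/def2-SVP in the gas phase, in electronic energy, between the separate, relaxed molecules of the two sides. The second has a -28.1 kcal/mol reaction energy at ωB97X-D/6-311+G(d,p)//B3LYP-D3(BJ)/def2-SVP in the gas phase, in electronic energy, between the separate, relaxed molecules of the two sides. The third has a -27.1 kcal/mol reaction energy at PBE0-D3(BJ)/def2-TZVP//B3LYP-D3(BJ)/def2-SVP in the gas phase, in electronic energy, between the separate, relaxed molecules of the two sides. The fourth has a -24.1 kcal/mol reaction energy at M06-2X/def2-TZVP//B3LYP-D3(BJ)/def2-SVP in the gas phase, in electronic energy, between the separate, relaxed molecules of the two sides.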